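Look at the reactant `C[C:9](C)([N:1]=O)[CH2:6][O:5]N` with me and start with what sits where. C9 is a carbon with four substituents: two methyl groups, the nitroso group through N1, and the methylene carbon C6. C6 in turn carries O5, and O5 carries an amino group. So the nitroso nitrogen and the aminooxy oxygen stand on neighbouring carbons. What has to happen to reach `[CH2:6]=[C:9](C)C` and `N[O:5][N:1]=O`? C9-N1 breaks. C6-O5 breaks. O5-N1 forms. C9-C6 rises to a double bond. The four reacting atoms N1, C9, C6 and O5 make up a ring of four atoms at the transition state.

What would you expect from the drawing alone? A forecaster who saw only the structures reasoned that the bond from the tertiary carbon to the nitroso nitrogen should be weak. The forecaster thought that the two methyl groups would steady whatever character builds at C9 as the nitroso group leaves. It reasoned that the carbon-oxygen bond at C6 should have no cause to stretch until the growing double bond pushes the aminooxy group out. The forecaster therefore expected C9-N1 to change before O5-N1. It pictured a path in two stages through a single transition state, and it expected that transition state to be central. For the barrier, the forecaster argued that overlap in a small ring would be poor and that the oxygen would be a poor leaving group, while the weak carbon-nitrogen bond should take something off the cost.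

Now we walk the path from the reactant end. Two conventions before any number. First, energies are given in electronic energy at B3LYP-D3(BJ)/def2-SVP in the gas phase, unless something else is named, and a barrier is counted from the minimum at the reactant end of the path. Second, by bond order is meant the Wiberg bond order in the IAO basis.

Where do the three bonds stand on the way up? Watch the two bonds that must go and the contact across the ring: at 26% of the stretch of the path in which the bonds change the electronic energy at B3LYP-D3(BJ)/def2-SVP in the gas phase is 34.2 kcal/mol above the minimum at the reactant end of the path, with O5-N1 at 2.03 Å (bond order 0.23), C9-N1 at 1.93 Å (0.64), C6-O5 at 1.63 Å (0.81).

Where does the top lie? On the position of the saddle point, the blind forecast that the transition state would be central holds: judged by how far the bond changes have come, the transition state is central. And how high is it? The path's own summit gives a barrier in electronic energy above the minimum at the reactant end of the path at B3LYP-D3(BJ)/def2-SVP in the gas phase that comes to 50.2 kcal/mol. A single-point energy on the same geometry gives a barrier in electronic energy above the minimum at the reactant end of the path at ωB97M-V/def2-TZVP//B3LYP-D3(BJ)/def2-SVP in the gas phase that comes to 64.2 kcal/mol. Set against the height, the blind forecast of 40.0 kcal/mol for the barrier in electronic energy above the minimum at the reactant end of the path at B3LYP-D3(BJ)/def2-SVP in the gas phase came out 10.2 kcal/mol too low.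

Next, look beyond the summit, on the product side. Keep your eye on the same three distances and ask what is left of the links between the carbon skeleton and the departing fragment: at 76% of the stretch of the path in which the bonds change the electronic energy at B3LYP-D3(BJ)/def2-SVP in the gas phase is 38.0 kcal/mol above the minimum at the reactant end of the path, with O5-N1 at 1.76 Å (bond order 0.64), C9-N1 at 2.46 Å (0.08), C6-O5 at 2.41 Å (0.03).

Do the bonds change in a sequence? As for which of the two moves ahead, the blind forecast that C9-N1 would change before O5-N1 along the path has the numbers leaning in its favour: the bond orders put C9-N1 ahead, though the lead is not wide enough on every measure for a firm call. That leaves the shape of the whole path. The forecast that the path would run in two stages does not hold: the path runs in one stage.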